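`C=C[C:4]#[N+:6][O-:5].C[C:7](C(F)(F)F)=[O:8]`

Five atoms, C4, N6, O5, C7 and O8, make up the ring in which the bonds change at the saddle point of this step: `C=C[C:4]#[N+:6][O-:5].C[C:7](C(F)(F)F)=[O:8]>>C=C[C:4]1=[N:6][O:5][C@:7](C)(C(F)(F)F)[O:8]1`. The step drawn here, read from left to right, is a 1,3-dipolar cycloaddition of a nitrile oxide to a carbonyl group. The nitrile oxide is `C=C[C:4]#[N+:6][O-:5]`. Its three-atom chain runs from C4 through N6 to O5: C4 is drawn triple-bonded to N6, N6 bears a formal positive charge, and O5 bears a formal negative charge and is bound to N6 alone. C4 carries one substituent, a vinyl group, which places a carbon-carbon double bond next to this reacting carbon. The carbonyl compound is the ketone `C[C:7](=[O:8])C(F)(F)F`, trifluoroacetone. Its C7 is double-bonded to O8 and carries two groups, a methyl group and a trifluoromethyl group, the latter with its three fluorine atoms on the one carbon attached to C7. Neither reacting carbon bears a hydrogen atom.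

Two bonds form, and they join the ends of the chain to the two ends of the carbonyl group. C4-O8 is a new bond from the nitrile carbon to the carbonyl oxygen, and O5-C7 is a new bond from the oxide oxygen to the carbonyl carbon. No bond is drawn as broken. In the same step C4-N6 drops to a double bond and O8-C7 drops to a single bond, while N6-O5 is drawn as a single bond in both the nitrile oxide and the product. The formal charges on N6 and O5 are gone from the drawn product.

The product is `C=C[C:4]1=[N:6][O:5][C@:7](C)(C(F)(F)F)[O:8]1`, a neutral molecule with a ring of five atoms, running C4, N6, O5, C7, O8 and back to C4. In that ring C4 stands between N6 and O8, double-bonded to N6, and it keeps the vinyl group, whose double bond is drawn unchanged. C7 stands between the two ring oxygens, O5 and O8, and it keeps the methyl and trifluoromethyl groups; its four substituents are all different, and the product is drawn with one configuration at C7. The drawings give the connectivity at the two ends of the step, and the points between them belong to the path traced down from the saddle point.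

How far a bond has come means the share that it has made of its change in Wiberg bond order between the path's two ends; energies are electronic, at B3LYP-D3(BJ)/def2-SVP, in the gas phase, counted from the complex of the two partners. This step's barrier is 14.7 kcal/mol and its reaction energy -27.4 kcal/mol. The saddle point has C4-O8 at 2.00 Å (bond order 0.29) and O5-C7 at 2.06 Å (bond order 0.32). There the two forming bonds have come 30% of their way on the mean; in its class, 50 steps computed alike, the median is 30% and eight of ten lie between 27% and 31%: this step lies at that median. Up to a reaction energy of -28.4 kcal/mol, their median, these steps make up the more downhill half, with saddle points at a median of 29%; the other half at 31%: in this class the bonds have come less far at the saddle points of the more downhill steps; this step is of the less downhill half. Three classes, computed alike and ordered by their median reaction energies, each with that median and, behind it, the median of how far the bonds have come at its saddle points: 66 steps of the kind a 1,5-electrocyclisation of a C-vinyl nitrile ylide: -42.9 kcal/mol, 25%; this step's own class, 50 steps: -28.4 kcal/mol, 30%; 167 steps of the kind a [2+2] cycloreversion of a beta-lactone to a ketene and a carbonyl compound: +25.3 kcal/mol, 62%. In this step's class the bonds have come within 3 points of the class's median in eight of ten or more of the steps: so much to allow for on a next step of the class; less far the more downhill that next step is. On the same geometries the more reliable ωB97M-V/def2-TZVP gives this step a reaction energy of -36.8 kcal/mol. At ωB97M-V/def2-TZVP the median reaction energy for this step's class would be about -38 kcal/mol in place of -28.4 kcal/mol. At ωB97M-V/def2-TZVP the median reaction energy for the 1,5-electrocyclisation of a C-vinyl nitrile ylide would be about -51 kcal/mol in place of -42.9 kcal/mol.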